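What sits on the reacting atoms as drawn? The step is drawn as `c1cc([C:7](=[O:8])[SiH3:9])ccn1>>c1cc([C:7][O:8][SiH3:9])ccn1`.

As drawn, from left to right, this step is a 1,2-shift of silicon from carbon to oxygen in an acylsilane.

Which groups surround C7 in the reactant? C7 is a carbonyl carbon with three neighbours: O8 through a double bond, Si9 through a single bond, and one carbon of a pyridine ring. O8 has C7 as its one neighbour. Si9 has four neighbours: C7 and three hydrogens. Neither structure carries a formal charge on any atom.

What is the ring on C7? It has six atoms, five carbons and one nitrogen. C7 stands on the ring carbon opposite the nitrogen, and each of the other four ring carbons carries one hydrogen. The nitrogen carries no substituent. The ring atoms have no labels in the drawn reaction, and every ring bond is drawn alike on both sides of the arrow.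

Which bonds change, and between which atoms? All three changes lie among the labelled atoms C7, O8 and Si9. Si9-O8 forms. Si9-C7 breaks. C7-O8 drops to a single bond. The three hydrogens stay on Si9 throughout, and the bond from C7 to the ring stays in place.

What is new in the product? O8 bridges C7 and Si9 through two single bonds, so the silyl group now stands on oxygen. C7 bears O8 and the ring carbon, two neighbours and no hydrogen: as drawn, it is a carbene carbon.

The geometries come from B3LYP-D3(BJ)/def2-SVP; the barriers, electronic energies in the gas phase, count from the reactant at its lowest located minimum. This step's barrier is 35.1 kcal/mol at B3LYP/def2-SVP and 36.5 kcal/mol at B3LYP-D3(BJ)/def2-SVP: it moves by +1.4 kcal/mol. Over 81 steps of the class, computed alike, that change has a median of +1.3 kcal/mol; its middle eight tenths run from +0.6 kcal/mol to +2.1 kcal/mol: this step lies inside that span. What to allow for on a next step of this class computed alike: 0.8 kcal/mol around the barrier at B3LYP/def2-SVP with the class's median added, as in eight of ten or more of these steps. This step's own sum, 36.4 kcal/mol, misses its barrier at B3LYP-D3(BJ)/def2-SVP by 0.1 kcal/mol: within the allowance; with nothing added the two barriers lie 1.4 kcal/mol apart; this step is itself among the 81 steps counted.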